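Which bonds have to be made and broken in `C[C:9](=O)[C@@:5]1(C)[CH:6]=[CH:2][C:8](c2ccco2)=[CH:7]1>>C[C:9](=O)[C@H:7]1[C:5](C)=[CH:6][CH:2]=[C:8]1c1ccco1`? C9-C7 forms and C9-C5 breaks, and those are the only two bonds that appear or vanish. C9 is the carbonyl carbon of the acetyl group, and you can follow it on the drawing: it stands on C5 on the left and on C7 on the right. Where are C5 and C7 in the ring? They are neighbours in a five-membered carbon ring, C5, C6, C2, C8, C7, and you find that ring whole on the right. So the acetyl group moves over by one ring position, and nothing else leaves its atom: the methyl group stays on C5, the furan ring stays on C8, and the hydrogen on C7 stays there too.

What must the double bonds do? On the left, C5 has four carbon neighbours: C9, the methyl carbon, C6 and C7. It holds no double bond, and the two double bonds of the ring are C2-C6 and C7-C8, joined through the single bond C8-C2. On the right, C7 is the ring atom with four single bonds, to C9, C5, C8 and its hydrogen, and C5 has three neighbours. You can count this through for yourself: C7-C8 drops to a single bond, C5-C6 rises to a double bond, C8-C2 rises to a double bond, and C2-C6 drops to a single bond. The pair of double bonds now reads C5-C6 and C8-C2, one place along the ring.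

How high is the barrier to all this? Each number in a solvent rests on single points at the gas-phase geometries, in electronic energy at B3LYP-D3(BJ)/def2-SVP, and is set against the gas phase; the barrier is counted from the minimum at the reactant end of the path; up to 0.5 kcal/mol counts as about the same. For this step the calculation finds a barrier of 17.7 kcal/mol in the gas phase. In the conductor-like model acetonitrile raises the barrier by 0.6 kcal/mol and toluene raises it by 0.3 kcal/mol: the second counts as about the same as in the gas phase. In SMD acetonitrile raises the barrier by 0.5 kcal/mol and toluene raises it by 0.2 kcal/mol: both count as about the same as in the gas phase. Which of the two continuum models is used, the conductor-like one or SMD, moves the barrier by no more than 0.5 kcal/mol for either solvent. By charge is meant the IAO charge. The labelled atoms are the ring carbons C5, C6, C2, C8 and C7 and the acetyl carbon C9; at them C9-C7 forms, C9-C5 breaks, C5-C6 and C8-C2 rise to double bonds, and C7-C8 and C2-C6 drop to single bonds. At the transition state the labelled atoms bear about as much charge, signs aside, as at the reactant end of the path. Of every 100 steps computed alike whose labelled atoms bear about as much charge, signs aside, at the transition state, acetonitrile in the conductor-like model lowers the barrier in 46, leaves it about the same in 36 and raises it in 18: this step is one of the 18 with the higher barrier; in SMD acetonitrile leaves this step's barrier about the same.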